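The first thought on seeing this drawing goes to the silicon, the atom that changes its place: `C[SiH:5](C)[C@H:4]1[CH:8]=[CH:6][CH:3]=[C:1]1c1ccc(F)cc1>>C[SiH:5](C)[C@@H:8]1[CH:4]=[C:1](c2ccc(F)cc2)[CH:3]=[CH:6]1`. In the reactant, Si5 stands on C4, the one saturated carbon of a five-membered ring, and carries two methyl groups and a hydrogen. The ring holds C4, C8, C6, C3 and C1 in that order, and the fluorophenyl group stands on C1. In the drawn product Si5 stands on C8, and C4 has become a carbon of a double bond.

As drawn, from left to right, this step is a [1,5]-sigmatropic shift of a silyl group around a cyclopentadiene ring.

Which bonds change? Si5-C8 forms and Si5-C4 breaks. C4-C1 and C6-C3 rise to double bonds. C8-C6 and C3-C1 drop to single bonds.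

How would the silicon get from one carbon to the other? The forecaster pictured a bridge over C4 and C8. It reasoned that a large, polarizable silicon could keep good overlap with both carbons at once. The forecaster expected a nearly symmetric arrangement between the two.

How long should the two contacts be at the top of the path? Both were expected to stretch beyond a normal silicon-carbon single bond. The forecaster expected the contact to C4 to be marginally shorter than the one to C8. It still judged the transition state central.

How high should the climb be? The forecaster reasoned that silyl groups should be excellent migrators, so the barrier should be low. The fluorophenyl group on C1 was expected to have a modest effect on it, since the aryl ring was mistakenly taken to stand remote from the silicon; in fact C1 is next to C4, which bears the silicon in the reactant.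

Now the two contacts in the calculation. The bond that breaks enters as Si5-C4 at 1.94 Å at the reactant end of the path. On the computed path it next shows Si5-C4 at 2.18 Å at the transition state. The forecast of 2.24 Å for Si5-C4 is 0.06 Å longer than the calculated value and counts as a hit.

The bond that forms reaches Si5-C8 at 1.93 Å at the product end of the path. For this same bond the calculation has Si5-C8 at 2.19 Å at the transition state. The forecast of 2.30 Å for Si5-C8 is 0.11 Å longer than the calculated value and counts as a hit.

How far has the step come at the top of the path? By bond order is meant the Wiberg bond order in the IAO basis, by charge the IAO charge, at B3LYP-D3(BJ)/def2-SVP. The two contacts to silicon appear as Si5-C4 with a bond order of 0.40 at the transition state and Si5-C8 with a bond order of 0.39. Si5-C4 has made 50% of its change in bond order, and Si5-C8 has made 49% of its change in bond order. On average the two forming and breaking bonds stand at 49% of their change in bond order, and the calculation adds a synchronicity of 0.99 at the transition state. The blind forecast that the transition state would be central holds: the transition state is central. At the transition state, Si5-C4 and Si5-C8 are about equally far along. Si5-C8 at the transition state, 2.19 Å, and Si5-C4, 2.18 Å, are about the same.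

What happens around the ring meanwhile? The computed structure has C4-C1 with a bond order of 1.30 at the transition state and C6-C3 with a bond order of 1.45. Beside them stand C8-C6 with a bond order of 1.35 and C3-C1 with a bond order of 1.38.

What do the charges do on the three atoms at the centre of the change? The silicon carries a charge of 0.97 e on Si5 at the reactant end of the path and a charge of 0.99 e on Si5 at the transition state. The carbon it leaves has a charge of -0.36 e on C4 at the reactant end of the path and a charge of -0.26 e on C4 at the transition state. The carbon it reaches has a charge of -0.15 e on C8 at the reactant end of the path and a charge of -0.23 e on C8 at the transition state.

How high is the climb, then? Barriers are counted from the reactant at its lowest located minimum; unless something else is named they are given in electronic energy, in the gas phase, at ωB97M-V/def2-TZVP//B3LYP-D3(BJ)/def2-SVP. Between the two sides of the step stands a reaction energy of 1.2 kcal/mol in electronic energy between the separate, relaxed molecules of the two sides at ωB97M-V/def2-TZVP//B3LYP-D3(BJ)/def2-SVP in the gas phase. For the climb itself, the calculation gives a 13.5 kcal/mol barrier in electronic energy above the reactant at its lowest located minimum at ωB97M-V/def2-TZVP//B3LYP-D3(BJ)/def2-SVP in the gas phase. The blind forecast of 15.0 kcal/mol for the barrier in electronic energy above the reactant at its lowest located minimum at ωB97M-V/def2-TZVP//B3LYP-D3(BJ)/def2-SVP in the gas phase lies 1.5 kcal/mol over the calculated value and counts as a hit.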